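Start with what stands around the reacting atoms in `CC(C)(C)O[C:1]1=[CH:7][C@H:8](C)[N:3]=[N:2][CH2:6]1`: C8 carries a methyl group and one hydrogen and is a stereocentre, C6 is a methylene, and C1, the ring neighbour of C6, carries a tert-butoxy group through its oxygen. The step as drawn is `CC(C)(C)O[C:1]1=[CH:7][C@H:8](C)[N:3]=[N:2][CH2:6]1>>CC(C)(C)O[C:1](/[CH:7]=[CH:8]\C)=[CH2:6].[N:2]#[N:3]`. As drawn, from left to right, this step is a retro-Diels-Alder loss of dinitrogen from a 3,6-dihydropyridazine to a diene. The reactant is a six-membered ring with two neighbouring nitrogen atoms in it. N2 is double-bonded to N3, N3 is singly bonded to C8, and N2 is singly bonded to C6. C7, between C1 and C8, carries one hydrogen. The product side holds two molecules: `[CH2:6]=[C:1](/[CH:7]=[CH:8]\C)OC(C)(C)C`, an open chain of five carbons with the tert-butoxy group on its second carbon, and dinitrogen, `[N:2]#[N:3]`. Two bonds break, C8-N3 and C6-N2, and the two nitrogen atoms leave as one molecule, with N2-N3 now a triple bond. In the carbon chain, C8-C7 rises to a double bond, C1-C6 rises to a double bond, and C7-C1 drops to a single bond. The C8-C7 double bond is drawn cis, with C1 and the methyl group on the same side, and C6 ends the chain as a methylene.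

Both levels are run on one set of geometries, from B3LYP-D3(BJ)/def2-SVP; the energies are electronic, in the gas phase; each reaction energy is taken between the separate, relaxed molecules of the two sides. From B3LYP/def2-SVP to B3LYP-D3(BJ)/def2-SVP this step's reaction energy goes from -34.7 kcal/mol to -30.7 kcal/mol: the reaction energy shifts by +4.0 kcal/mol. Within the class, over 345 counted steps, the median shift is +3.9 kcal/mol, with eight of ten between +3.3 kcal/mol and +5.6 kcal/mol; this step is among those counted and lies inside that span. As to a further step of the class, add 3.9 kcal/mol to its reaction energy at B3LYP/def2-SVP to estimate the one at B3LYP-D3(BJ)/def2-SVP; the margin is 1.7 kcal/mol (how far the span above reaches from its median); it is the shift's spread that the margin measures: how near either level comes to the true value is another matter. For this step the rule yields -34.7 kcal/mol plus 3.9 kcal/mol, that is -30.8 kcal/mol; at B3LYP-D3(BJ)/def2-SVP the calculation gives -30.7 kcal/mol; the difference, 0.1 kcal/mol, is inside the margin.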